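`C[c:2]1[n:3][n:4](Cc2ccccc2)[c:8](=O)[o:7]1`

A methyl group sits on C2, and a benzyl group sits on N4, with its methylene carbon standing between N4 and the phenyl ring. C8 carries a carbonyl oxygen. N3 and O7 carry no group; each is simply a ring atom between two neighbours. The molecule is `Cc1nn(Cc2ccccc2)c(=O)o1`, a five-membered ring of two nitrogens, one oxygen and two carbons, and it has no formal charges. Labelled, the same molecule is `C[c:2]1[n:3][n:4](Cc2ccccc2)[c:8](=O)[o:7]1`. Going round the ring, C2 is bonded to N3, N3 to N4, N4 to C8, C8 to O7, and O7 back to C2, so all five ring atoms take part in the reaction.

The whole change is drawn as `C[c:2]1[n:3][n:4](Cc2ccccc2)[c:8](=O)[o:7]1>>C[C:2]#[N+:3][N-:4]Cc1ccccc1.O=[C:8]=[O:7]`. The ring comes apart at two places: C2-O7 breaks and N4-C8 breaks, and no new bond forms between atoms that were apart. C8 leaves with O7 and the carbonyl oxygen as `O=[C:8]=[O:7]`, carbon dioxide, and in that molecule C8-O7 rises to a double bond. What remains is an open chain, `C[C:2]#[N+:3][N-:4]Cc1ccccc1`, in which C2-N3 rises to a triple bond. N3 now bears a formal positive charge and N4 a formal negative charge, and these two atoms stay bonded to each other. The methyl group stays on C2, at one end of the chain, and the benzyl group stays on N4, at the other end. The chain therefore runs from methyl through C2, N3 and N4 to benzyl, and neither group changes as drawn.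

A card of this reaction's class is counted over 33 reactions that we have computed ourselves, each with a path that joins its two ends; each is, as drawn, a loss of carbon dioxide from a 1,3,4-oxadiazol-2(3H)-one to a nitrile imine; all of them start from a 1,3,4-oxadiazol-2(3H)-one with a methyl, phenyl or pentafluorophenyl group at position 5 and a carbon-bound group on the nitrogen at position 3; the card was counted without this reaction, of which the same holds. At ωB97M-V/def2-TZVP//B3LYP-D3(BJ)/def2-SVP in the gas phase, all energies are electronic; a barrier counts from the minimum at the reactant end of the path. Eight of ten barriers of the card lie between 57.3 kcal/mol and 60.1 kcal/mol; the median, 59.2 kcal/mol, is the estimate for this reaction. Tried on its own members, each left out in turn, the median of the others misses the calculated barrier by 0.9 kcal/mol on the mean; 88% of these estimates lie within two kcal/mol. This reaction's calculated barrier is 58.3 kcal/mol. That lies inside the span of the card's middle eight tenths. The estimate came out 0.9 kcal/mol too high, a miss about as large as the card's mean error of 0.9 kcal/mol. At the saddle point, for C2-O7 the card's middle eight tenths run from 2.27 Å to 2.46 Å; the median of all, 2.30 Å, is the estimate; the calculated length, 2.48 Å, lies 0.18 Å from it; for N4-C8 the card's middle eight tenths run from 1.66 Å to 1.78 Å; the median of all, 1.76 Å, is the estimate; the calculated length, 1.66 Å, lies 0.10 Å from it. By how far its bonds have changed, this is a late transition state.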